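What do the two molecules of this step look like, and which bonds does the drawing change between them?

Here is the step as drawn: `C[C:8](=[CH2:1])[C:7](C)=[CH2:4].CC[C:2](C)=[S:3]>>CC[C@:2]1(C)[CH2:1][C:8](C)=[C:7](C)[CH2:4][S:3]1`.

The step drawn here, read from left to right, is a hetero-Diels-Alder reaction of a diene with a thiocarbonyl compound.

Look at the groups on the reacting atoms. In the diene `[CH2:1]=[C:8](C)[C:7](=[CH2:4])C`, the inner carbons C8 and C7 each bear a methyl group, and the outer carbons C1 and C4 are methylene ends. In the thiocarbonyl compound `CC[C:2](C)=[S:3]`, C2 bears a methyl group and an ethyl group and is double-bonded to the sulfur S3. The product `CC[C@:2]1(C)[CH2:1][C:8](C)=[C:7](C)[CH2:4][S:3]1` is one molecule with a ring of six atoms, five carbons and one sulfur, running C1, C2, S3, C4, C7, C8. Two bonds form: C1-C2 joins a methylene end of the diene to the thiocarbonyl carbon, and C4-S3 joins the other methylene end to the sulfur. C2-S3 drops to a single bond. C1-C8 drops to a single bond, and C7-C4 drops to a single bond. C8-C7 rises to a double bond. In the product, C2 bears four different substituents, namely the ethyl group, the methyl group, C1 and S3, and it is drawn with one configuration at that centre.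

The two levels differ in how the energy is computed, not in the structures: the geometries are those of B3LYP-D3(BJ)/def2-SVP; all energies are electronic energies in the gas phase; each reaction energy is taken between the separate, relaxed molecules of the two sides. From B3LYP-D3(BJ)/def2-SVP to B3LYP-D3(BJ)/def2-TZVP this step's reaction energy goes from -36.5 kcal/mol to -30.0 kcal/mol: a shift of +6.5 kcal/mol. Within the class, over 160 counted steps, the shift has its median at +5.4 kcal/mol; +4.4 kcal/mol to +6.3 kcal/mol holds eight of ten; this step is among those counted and lies over that span. As to a further step of the class, the estimate of the reaction energy at B3LYP-D3(BJ)/def2-TZVP is the value at B3LYP-D3(BJ)/def2-SVP plus 5.4 kcal/mol; 1.0 kcal/mol is the margin (how far that span reaches from its median); what the margin covers is the shift's spread among the counted steps, not the error of either level. For this step the rule yields -36.5 kcal/mol plus 5.4 kcal/mol, that is -31.1 kcal/mol, where B3LYP-D3(BJ)/def2-TZVP gives -30.0 kcal/mol; the two values lie 1.1 kcal/mol apart, outside the margin; if the 5.4 kcal/mol is left out, the gap comes to 6.5 kcal/mol. B3LYP-D3(BJ)/def2-TZVP puts this step's reaction energy too high: on the same geometries ωB97M-V/def2-TZVP gives -37.4 kcal/mol.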